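Let us read this step from the drawing, so take the whole reaction in front of you: `c1ccc([C:5]#[N+:7][S-:4])cc1.CCOC(=O)C[C:1]#[CH:8]>>CCOC(=O)C[c:1]1[s:4][n:7][c:5](-c2ccccc2)[cH:8]1`. What sits on the reacting atoms? On the left you have a chain of three atoms, C5, N7 and S4. N7 carries the positive charge, S4 carries the negative charge, and a phenyl ring hangs on C5. Now look at the second molecule. It ends in a triple bond between C1 and C8. C8 bears one hydrogen, while C1 bears a methylene group, and that methylene group leads on to the ethyl ester.

Which bonds must appear? S4-C1 forms, and C5-C8 forms. The product has a five-membered ring. In that ring you find the phenyl group on C5, the methylene group on C1, and the hydrogen still on C8.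

As drawn, from left to right, this step is a 1,3-dipolar cycloaddition of a nitrile sulfide to an alkyne.

How high a climb would you predict from these structures alone? The forecaster reasoned that a nitrile sulfide would be a reactive partner because its frontier orbital gap to the alkyne would be small. It thought that the sulfur lone pair would lie high. And where should the step end? The forecaster argued that a high-energy, weakly bonded dipole and a triple bond would give a ring with two new sigma bonds and a complete pi system. The forecaster assumed that leaving out vibrational corrections would make the reaction energy more negative still.

Now we need a convention: unless the sentence names something else, read every energy as electronic energy at ωB97M-V/def2-TZVP on geometries from B3LYP-D3(BJ)/def2-SVP in the gas phase and every barrier as measured from the separated molecules. The calculation finds a 10.0 kcal/mol barrier above the separated molecules, in electronic energy at ωB97M-V/def2-TZVP//B3LYP-D3(BJ)/def2-SVP in the gas phase. On this climb, the blind forecast of 12.0 kcal/mol for the barrier in electronic energy above the separated molecules at ωB97M-V/def2-TZVP//B3LYP-D3(BJ)/def2-SVP in the gas phase was 2.0 kcal/mol too high, which counts as a hit.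

What happens if you keep the geometries and change the level? One set of structures, the saddle point and the minima on both sides as optimised at B3LYP-D3(BJ)/def2-SVP, gives a barrier in electronic energy above the separated molecules in the gas phase of 5.3 kcal/mol at B3LYP-D3(BJ)/def2-SVP, 8.4 kcal/mol at B3LYP-D3(BJ)/def2-TZVP, 11.1 kcal/mol at M06-2X/6-311+G(d,p), 12.3 kcal/mol at ωB97X-D/6-311+G(d,p) and 10.0 kcal/mol at ωB97M-V/def2-TZVP. Take the shifts one at a time. Set against B3LYP-D3(BJ)/def2-SVP, B3LYP-D3(BJ)/def2-TZVP//B3LYP-D3(BJ)/def2-SVP raises the barrier, counted from the separated molecules, by 3.1 kcal/mol; both barriers are in electronic energy in the gas phase. Next, set against B3LYP-D3(BJ)/def2-SVP, M06-2X/6-311+G(d,p)//B3LYP-D3(BJ)/def2-SVP raises the barrier, counted from the separated molecules, by 5.8 kcal/mol; both barriers are in electronic energy in the gas phase. Then, set against B3LYP-D3(BJ)/def2-SVP, ωB97X-D/6-311+G(d,p)//B3LYP-D3(BJ)/def2-SVP raises the barrier, counted from the separated molecules, by 7.0 kcal/mol; both barriers are in electronic energy in the gas phase.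

Where does the step lead you? The two sides show a reaction energy that comes to -87.4 kcal/mol between the separate, relaxed molecules of the two sides, in electronic energy at ωB97M-V/def2-TZVP//B3LYP-D3(BJ)/def2-SVP in the gas phase. The blind forecast of -78.0 kcal/mol for the reaction energy in electronic energy between the separate, relaxed molecules of the two sides at ωB97M-V/def2-TZVP//B3LYP-D3(BJ)/def2-SVP in the gas phase was 9.4 kcal/mol too high. The path has a reaction energy that comes to -76.2 kcal/mol between the minima at the two ends of the path, in electronic energy at ωB97M-V/def2-TZVP//B3LYP-D3(BJ)/def2-SVP in the gas phase. The same path also has a reaction energy that comes to -68.1 kcal/mol between the minima at the two ends of the path, in electronic energy at B3LYP-D3(BJ)/def2-SVP in the gas phase.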